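Let us put the two structures on the board, `C[c:2]1[cH:1][o:9]cn1` on the left and `C[C@H:2]1[C-:1]=[O+:9]C=N1` on the right, and begin where the forecaster began. The forecaster thought at once of a hydrogen hopping from one ring carbon to its neighbour. H1 starts on C1, the ring carbon bonded to O9. It ends on C2, the ring carbon that carries the methyl group. In the drawing, C1-H1 breaks and C2-H1 forms, and the three atoms C1, C2 and H1 make up a ring of three at the transition state. On the product side C2 has four substituents, and C1 is drawn with a negative formal charge beside a positively charged O9.

What would somebody make of this with no computer at hand? The forecaster reasoned that the ring would give up its cyclic conjugation in this step. It reasoned further that C1 would be left as a divalent, carbene-like centre. The forecaster held that donation from the lone pair of the neighbouring oxygen would temper the cost, but it thought that this could not make up for what the ring gives away. The product was therefore expected to lie high above the reactant. The forecaster argued that the way back would need only a small push, so the forward barrier should stand just above the reaction energy. From a product so high in energy the forecaster inferred a transition state that would look like the product. The hydrogen should then bridge the two carbons and sit closer to C2. The new bond to C2 was expected to be only a little stretched against an ordinary bond between carbon and hydrogen, while the old bond to C1 should be clearly elongated.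

Now we let the calculation speak, geometry to begin with. At the start we have C1-H1 measuring 1.09 Å at the reactant end of the path, and at the far side C2-H1 measuring 1.11 Å at the product end of the path. Between these two ends the calculation gives lengths of 1.25 Å for C2-H1 and 1.41 Å for C1-H1 at the transition state.

How far has each bond come along in its change? A word on terms: by bond order is meant the Wiberg bond order in the IAO basis, by charge the IAO charge, at B3LYP-D3(BJ)/def2-SVP. With that settled, the calculation gives a C2-H1 bond order of 0.53 at the transition state and a C1-H1 bond order of 0.36. Expressed as progress, C2-H1 stands at 60% of its change in bond order, and C1-H1 stands at 64% of its change in bond order. The calculation also finds that C1-H1 and C2-H1 are about equally far along at the transition state, and that along the path the bonds change in one stage. The ring bonds next to the migrating hydrogen respond as well, and the calculation gives a C2-C1 bond order of 1.24 at the transition state and a C1-O9 bond order of 1.14. For the charges we look at C1, where the calculation gives C1 with a charge of -0.03 e at the reactant end of the path and then C1 with a charge of -0.14 e at the transition state.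

Only now do we ask how high the hill is. The convention comes before any energy: what follows is electronic energy at ωB97M-V/def2-TZVP on geometries from B3LYP-D3(BJ)/def2-SVP in the gas phase wherever nothing else is named, with each barrier counted from the minimum at the reactant end of the path. For the climb the calculation gives a barrier of 65.3 kcal/mol in electronic energy above the minimum at the reactant end of the path at ωB97M-V/def2-TZVP//B3LYP-D3(BJ)/def2-SVP in the gas phase. For the whole step it gives a reaction energy of 56.5 kcal/mol in electronic energy between the minima at the two ends of the path at ωB97M-V/def2-TZVP//B3LYP-D3(BJ)/def2-SVP in the gas phase. We can also ask what other functionals make of the same saddle point, and on this one geometry the barrier in electronic energy above the minimum at the reactant end of the path in the gas phase comes to 70.2 kcal/mol at B3LYP-D3(BJ)/def2-SVP, 67.4 kcal/mol at M06-2X/def2-TZVP and 65.3 kcal/mol at ωB97M-V/def2-TZVP.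

That leaves us to go through the guesses one at a time. On the new bond to the methyl-bearing carbon, the blind forecast of 1.23 Å for C2-H1 at the transition state came out 0.02 Å too short, which counts as a hit. On the bond that the hydrogen is leaving, the forecast of 1.47 Å for C1-H1 came out 0.06 Å too long, which counts as a hit. On the place of the saddle point along the path, the blind forecast that the transition state would be late holds: this is a late transition state. On the height of the climb, the blind forecast of 78.0 kcal/mol for the barrier in electronic energy above the minimum at the reactant end of the path at ωB97M-V/def2-TZVP//B3LYP-D3(BJ)/def2-SVP in the gas phase came out 12.7 kcal/mol too high.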